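At the reactant end of the path stand two molecules, and the first thing to establish is what each of them carries. The reaction as drawn is `C[C:1](O)=[O:8].C[CH2:6][C:2](C)(N)[OH:3]>>C[C:2](N)=[O:3].C[C:1](O)([OH:8])[CH2:6]C`. In the acid, `C[C:1](O)=[O:8]`, C1 bears a methyl group and a hydroxyl group and holds O8 by a double bond. In the other molecule, `C[CH2:6][C:2](C)(N)[OH:3]`, C2 carries four groups: a methyl group, an amino group, the oxygen O3 with its hydrogen H3, and an ethyl group attached through its methylene carbon C6.

What has to change? Reading the two sides against each other, C6 leaves C2 and ends up on C1, while H3 leaves O3 and ends up on O8. So C2-C6 and O3-H3 break, and C6-C1 and H3-O8 form. C2-O3 rises to a double bond, and C1-O8 drops to a single bond. On the product side C2 keeps its methyl and amino groups, giving `CC(N)=O`. C1 keeps its methyl and hydroxyl groups and now also carries the ethyl group, giving `CCC(C)(O)O`. In the calculation the reacting atoms form a ring of six atoms at the transition state.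

The drawing leaves three things open. Where on the path does the transition state lie? How high is the barrier? Do the bonds change together or one after the other?

Any number needs its terms stated: barriers are counted from the complex of the two partners; unless something else is named they are given in electronic energy, in the gas phase, at B3LYP-D3(BJ)/def2-SVP. Likewise, the bond orders are of Wiberg's kind, in the IAO basis.

Take C6 and H3, the two atoms that change partners: how far does each stand from its old and its new neighbour? 1% into the stretch of the path in which the bonds change, the electronic energy at B3LYP-D3(BJ)/def2-SVP in the gas phase stands at 38.8 kcal/mol above the complex of the two partners; C6-C1 is 2.87 Å long (bond order 0.01), H3-O8 is 1.65 Å long (0.10), C2-C6 is 1.85 Å long (0.85), O3-H3 is 0.97 Å long (0.77).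

Where, then, is the saddle point? The transition state comes at 46% of the stretch of the path in which the bonds change, and judged by how far the bond changes have come, the transition state is central.

Its height comes next, and a sceptic asks for it twice. The calculation gives a 74.3 kcal/mol barrier in electronic energy above the complex of the two partners at B3LYP-D3(BJ)/def2-SVP in the gas phase. Beside it stands an 81.3 kcal/mol barrier in electronic energy above the complex of the two partners at ωB97M-V/def2-TZVP//B3LYP-D3(BJ)/def2-SVP in the gas phase.

Now the sequence, which the drawing cannot supply. Along the path C2-C6 changes before H3-O8, and along the path O3-H3 lags behind C2-C6. For the place of each change on the path, C2-C6 is half changed at 32% of the stretch of the path in which the bonds change, while O3-H3 is half changed at 53% of that stretch. And what of the new carbon-carbon bond at the saddle point? At the transition state, C6-C1 is less advanced than C2-C6.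

One check remains: has C6 reached C1, and has H3 reached O8, at the far side of the stretch? 99% into the stretch of the path in which the bonds change, the electronic energy at B3LYP-D3(BJ)/def2-SVP in the gas phase stands at 28.6 kcal/mol above the complex of the two partners; C6-C1 is 1.67 Å long (bond order 0.93), H3-O8 is 0.99 Å long (0.72), C2-C6 is 2.92 Å long (0.00), O3-H3 is 1.55 Å long (0.15). At 99% of that stretch the path is not yet at its end: the energy there lies 26.3 kcal/mol above the minimum at the product end of the path. The calculation gives a reaction energy in electronic energy between the minima at the two ends of the path at B3LYP-D3(BJ)/def2-SVP in the gas phase that comes to 2.3 kcal/mol.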